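`COC(=O)[CH:1]=[N+:2]=[N-:7].COC(=O)[C:8]#[N:9]`

Two bonds have to be made, C1-C8 and N7-N9, and none has to break outright. The reaction as drawn is `COC(=O)[CH:1]=[N+:2]=[N-:7].COC(=O)[C:8]#[N:9]>>COC(=O)[C@H:1]1[N:2]=[N:7][N:9]=[C:8]1C(=O)OC`. As drawn, from left to right, this step is a 1,3-dipolar cycloaddition of a diazo compound to a cyano group. The diazo compound, `COC(=O)[CH:1]=[N+:2]=[N-:7]`, holds a chain of C1, N2 and N7. C1 carries one hydrogen and a methyl ester group, N2 bears the formal positive charge, and N7, the end atom, bears the formal negative charge. The other molecule, `COC(=O)[C:8]#[N:9]`, has C8 triple-bonded to N9, with a methyl ester group on C8. The new bonds join the two ends of the chain to the two atoms of the cyano group, C1 to C8 and N7 to N9. C1-N2 drops to a single bond, and C8-N9 drops to a double bond. The product, `COC(=O)[C:8]1=[N:9][N:7]=[N:2][C@@H:1]1C(=O)OC`, has a new ring of five atoms, made up of two carbons and three nitrogens, and both formal charges are gone. C1 is now a stereocentre. The class here is one where two molecules meet at the saddle point; the barriers stand above the separated molecules, and B3LYP-D3(BJ)/def2-SVP, gas phase, supplied energies, geometries and harmonic frequencies. Zero-point energy is what a molecule's vibrations keep at absolute zero; a barrier takes in its change from starting point to saddle point. This step shows 15.6 kcal/mol as electronic barrier and 16.7 kcal/mol with zero-point energy, hence a correction of +1.1 kcal/mol. 57 of this class's steps give a median correction of +1.4 kcal/mol; their middle four fifths span +0.9 kcal/mol to +1.8 kcal/mol; the step told here lies inside that range. On a further step of the class add 1.4 kcal/mol to the electronic barrier and keep a margin of 0.5 kcal/mol: that held in at least four of five counted steps. This step's own sum, 17.0 kcal/mol, misses the computed 16.7 kcal/mol by 0.3 kcal/mol: inside the margin.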